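An eye that sees only the structures goes straight to a ring of six atoms: `COC(=O)[C:4]([CH2:2][C@H:9](OC)[CH:8]=[CH2:1])=[CH2:7]>>COC(=O)[C:4](=[CH2:2])[CH2:7][CH2:1]/[CH:8]=[CH:9]\OC`.

The step drawn here, read from left to right, is a Cope rearrangement.

Which atoms take part? The ring runs through C1, C8, C9, C2, C4 and C7. C9-C2 breaks and C1-C7 forms as a new bond. C8-C9 rises to a double bond, and so does C2-C4. C1-C8 drops to a single bond, and so does C4-C7. The methoxy group sits on C9, at one end of the breaking bond. The ester group sits on C4, the middle carbon of the other three-carbon unit.

What would these two groups do to the climb? The forecaster reasoned that the oxygen on C9 should stabilize radical and cationic character as the bond to C2 stretches. It thought that the ester group should conjugate with the allylic pi system at the transition state and offer some extra stabilization. The forecaster concluded that both groups should bring the barrier beneath an ordinary one for this class of step.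

What should the two bonds look like at the saddle point? The forecaster argued that the same oxygen should leave the transition state looser on the breaking side. The breaking bond should be noticeably stretched, and the forming bond should stay close to a normal partial bond.

Where on the path should the transition state stand? The forecaster judged that conjugation of the oxygen with the new C8-C9 double bond should make the step mildly downhill. It concluded that the transition state should be central.

Now the calculation, and the height of the climb. Here the level is ωB97M-V/def2-TZVP//B3LYP-D3(BJ)/def2-SVP in the gas phase, energies are told in electronic energy and a barrier is measured from the reactant at its lowest located minimum, save where something else is named. For the step as a whole the calculation finds a reaction energy of -4.7 kcal/mol in electronic energy between the reactant and the product, each at its lowest located minimum at ωB97M-V/def2-TZVP//B3LYP-D3(BJ)/def2-SVP in the gas phase. On the way over, the molecule faces a 32.1 kcal/mol barrier in electronic energy above the reactant at its lowest located minimum at ωB97M-V/def2-TZVP//B3LYP-D3(BJ)/def2-SVP in the gas phase. The blind forecast of 29.0 kcal/mol for the barrier in electronic energy above the reactant at its lowest located minimum at ωB97M-V/def2-TZVP//B3LYP-D3(BJ)/def2-SVP in the gas phase came out 3.1 kcal/mol too low.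

Is there any stopping place along the way? The path has a single stage.

How long are the two bonds at the saddle point? The new bond settles as C1-C7 at 1.55 Å at the product end of the path, and the saddle point holds C1-C7 at 2.09 Å at the transition state. The forecast of 2.05 Å for C1-C7 came out 0.04 Å too short, which counts as a hit. The breaking bond begins as C9-C2 at 1.55 Å at the reactant end of the path and stands as C9-C2 at 2.04 Å at the transition state. The forecast of 2.25 Å for C9-C2 came out 0.21 Å too long. Side by side, C1-C7 at the transition state, 2.09 Å, is longer than C9-C2, 2.04 Å.

By bond order is meant the Wiberg bond order in the IAO basis, by charge the IAO charge, at B3LYP-D3(BJ)/def2-SVP. With that, how far have the bonds come? The new bond carries a bond order of 0.46 for C1-C7 at the transition state, and the breaking bond keeps a bond order of 0.49 for C9-C2. C1-C7 has made 46% of its change in bond order, and C9-C2 has made 48% of its change in bond order. The ring also carries a bond order of 1.32 for C8-C9 and a bond order of 1.33 for C2-C4. Beside these stand a bond order of 1.47 for C1-C8 and a bond order of 1.41 for C4-C7. On average the two forming and breaking bonds stand at 47% of their change in bond order. The blind forecast that the transition state would be central holds: the transition state is central.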